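`COC(=O)C[C:6]#[N+:1][S-:8].CS[CH:9]=[CH2:7]`

Let us begin with what stays the same in both reactions. One molecule is `COC(=O)C[C:6]#[N+:1][S-:8]`, a linear chain of C6, N1 and S8, with the ester group attached to C6 through a methylene carbon. As drawn, N1 carries a formal plus charge and S8 a formal minus charge. The other molecule has a carbon-carbon double bond between C9 and the methylene end, C7. Two bonds form, C6-C9 and S8-C7. C9-C7 drops to a single bond, and C6-N1, drawn triple in the chain, is drawn double in the product. Each product holds a ring of five atoms.

You can follow this in the labelled reactions: `COC(=O)C[C:6]#[N+:1][S-:8].CS[CH:9]=[CH2:7]>>COC(=O)C[C:6]1=[N:1][S:8][CH2:7][C@@H:9]1SC` for the methylthio member and `COC(=O)C[C:6]#[N+:1][S-:8].c1coc([CH:9]=[CH2:7])c1>>COC(=O)C[C:6]1=[N:1][S:8][CH2:7][C@H:9]1c1ccco1` for the 2-furyl member. Can you spot the one difference? It is the group on C9: methylthio in `[CH2:7]=[CH:9]SC`, 2-furyl in `[CH2:7]=[CH:9]c1ccco1`. C9 gains a bond, the new one to C6. The change therefore sits directly on a reacting atom.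

That leaves you with three questions. What does this swap do to the barrier? What happens at C9, and what happens at the other end of the molecule, on S8? And where does the step end?

Before any energy, here is the convention: barriers are counted from the separated molecules; unless something else is named they are given in electronic energy, in the gas phase, at ωB97M-V/def2-TZVP//B3LYP-D3(BJ)/def2-SVP. Now the barrier: from the methylthio member to the 2-furyl member the barrier in electronic energy above the separated molecules at ωB97M-V/def2-TZVP//B3LYP-D3(BJ)/def2-SVP in the gas phase goes down by 3.8 kcal/mol, from 9.2 kcal/mol to 5.4 kcal/mol.

Next, look inside each transition state. Throughout, by bond order is meant the Wiberg bond order in the IAO basis, by charge the IAO charge, at B3LYP-D3(BJ)/def2-SVP. Where does the saddle point sit on the path? The transition state is early in both members.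

Start at the atom that carries the group. What charge does C9 have, as the new bond to C6 forms? The charge on C9 at the transition state of the methylthio member, -0.28 e, is more negative than that at the transition state of the 2-furyl member, -0.18 e.

Now turn to the other new bond, S8-C7, and to its sulfur end, the atom drawn with the formal minus charge in the chain. What charge do you find there? The charge on S8 at the transition state of the methylthio member, 0.02 e, is more negative than that at the transition state of the 2-furyl member, 0.05 e.

How do the two new bonds compare with each other inside one structure? S8-C7 and C6-C9 are about equally far along at the transition state of the methylthio member, and at the transition state of the 2-furyl member, S8-C7 and C6-C9 are about equally far along.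

What about the remaining quantities at the saddle point? The two members are about the same in the share of its change in bond order that C6-C9 has made, the share of its change in bond order that S8-C7 has made, the charge on C6 and the charge on C7, all at the transition state.

Where does the step end? The reaction energy in electronic energy between the separate, relaxed molecules of the two sides at ωB97M-V/def2-TZVP//B3LYP-D3(BJ)/def2-SVP in the gas phase for the methylthio member, -54.7 kcal/mol, is lower than that for the 2-furyl member, -52.0 kcal/mol.

Finally, compare the two barriers again, with the energies taken at the geometry's own level: the barrier in electronic energy above the separated molecules at B3LYP-D3(BJ)/def2-SVP in the gas phase for the methylthio member, 3.4 kcal/mol, is higher than that for the 2-furyl member, 1.1 kcal/mol.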